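The reactant `[H]/[N:6]=[C:5](\C(N)=O)[CH:1](N)[NH2:3]` is an open chain. C5 is doubly bonded to the imine nitrogen N6, which carries one hydrogen, and C5 also bears a carboxamide group. Its neighbour C1 is a saturated carbon with one hydrogen and two amino groups, one of which is N3.

The product `NC(=O)[C:5]1([NH2:3])[NH:6][CH:1]1N` holds a three-membered ring made of C5, N6 and C1. In it N3 stands on C5, next to the carboxamide group, while C1 keeps its other amino group. So C1-N3 breaks, C5-N3 forms and C1-N6 forms. C5-N6 drops to a single bond. The four reacting atoms C1, N3, C5 and N6 make up a ring of four atoms at the transition state.

What would one anticipate from these drawings alone? The forecaster reasoned that the lone pair on N6 would attack C1 from the side opposite the departing N3. It reasoned that this closure should lead, since the nucleophilic nitrogen would be finding the carbon whose leaving group is being loosened. N3 was expected to detach and swing over to C5 only once the ring bond was largely present, so the path should divide into a ring-closing stage and a migration stage around one saddle point. The forecaster argued that the product would be less stable than the reactant, so the transition state should come late. The forecaster judged that an uncharged amino group would leave a saturated carbon poorly, and it reasoned that the climb should therefore be costly.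

Two conventions come before the numbers. In what follows, by bond order is meant the Wiberg bond order in the IAO basis. For the energies, barriers are counted from the minimum at the reactant end of the path; unless something else is named they are given in electronic energy, in the gas phase, at B3LYP-D3(BJ)/def2-SVP.

Where do the three nitrogen-carbon contacts stand on the way up? In the calculation, at 25% of the stretch of the path in which the bonds change the electronic energy at B3LYP-D3(BJ)/def2-SVP in the gas phase is 41.9 kcal/mol above the minimum at the reactant end of the path, with C5-N3 at 1.99 Å (bond order 0.22), C1-N6 at 2.36 Å (0.04), C1-N3 at 2.12 Å (0.50).

Where is the top of the path? Here the transition state lies at 39% of the stretch of the path in which the bonds change. About its position, the blind forecast that the transition state would be late does not hold: judged by how far the bond changes have come, the transition state is central.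

How high is that top? The path's own summit amounts to a 50.0 kcal/mol barrier in electronic energy above the minimum at the reactant end of the path at B3LYP-D3(BJ)/def2-SVP in the gas phase. A single-point energy on the same geometries yields a 52.2 kcal/mol barrier in electronic energy above the minimum at the reactant end of the path at ωB97M-V/def2-TZVP//B3LYP-D3(BJ)/def2-SVP in the gas phase. On the height, the blind forecast of 55.0 kcal/mol for the barrier in electronic energy above the minimum at the reactant end of the path at B3LYP-D3(BJ)/def2-SVP in the gas phase was 5.0 kcal/mol too high.

Which of the two new bonds is further along at the saddle point? There C5-N3 is further along than C1-N6 at the transition state. The breaking bond can be set beside the ring bond as well: along the path C1-N3 changes before C1-N6.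

How do the two forming bonds compare over the whole path? The calculation finds that C5-N3 reaches half of its change at 37% of the stretch of the path in which the bonds change, whereas C1-N6 reaches half of its change at 67% of that stretch. Concerning the sequence, the blind forecast that C1-N6 would change before C5-N3 along the path does not hold: along the path C1-N6 lags behind C5-N3.

Is there any division of the path into parts? The forecast that the path would run in two stages does not hold: the path runs in one stage.

What remains is the product end, where the ring bond and the departed amino group are the things to look at. There, at 100% of the stretch of the path in which the bonds change the electronic energy at B3LYP-D3(BJ)/def2-SVP in the gas phase is 10.3 kcal/mol above the minimum at the reactant end of the path, with C5-N3 at 1.44 Å (bond order 1.00), C1-N6 at 1.58 Å (0.85), C1-N3 at 2.54 Å (0.03).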